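`C[C:8](F)=[C:7]=O.C1C[CH:5]=[CH:9]1`

Two bonds to make, C8-C5 and C7-C9, and two double bonds to reduce to single bonds, C8-C7 and C9-C5, define the reaction `C[C:8](F)=[C:7]=O.C1C[CH:5]=[CH:9]1>>C[C@@:8]1(F)[C:7](=O)[C@@H:9]2CC[C@H:5]12`. As drawn, from left to right, this step is a [2+2] cycloaddition of a ketene with an alkene to a cyclobutanone. The ketene `C[C:8](F)=[C:7]=O` has C7 at its centre, doubly bonded to oxygen on one side and to C8 on the other, and C7 carries no further substituent. C8 bears a methyl group and a fluorine atom, so it has no hydrogen. The alkene `C1C[CH:5]=[CH:9]1` is cyclobutene, a four-membered ring in which C5 and C9 are the doubly bonded carbons. Each of these two atoms bears one hydrogen, and two methylene groups complete the ring. The pairing as drawn joins the substituted end of the ketene, C8, to C5, and the carbon that holds the oxygen, C7, to C9. The oxygen stays doubly bonded to C7 in the drawing. The product contains a new four-membered ring of C8, C7, C9 and C5, which shares the C9-C5 bond with the ring of the alkene, so two four-membered rings are fused. In it C7 is a ketone carbon, C8 carries methyl and fluorine beside its two ring bonds, and C5 and C9 each keep one hydrogen. The drawing fixes the configuration at C8, C9 and C5. Electronic energies in the gas phase, barriers from the separated molecules; both levels on geometries from B3LYP-D3(BJ)/def2-SVP. This step's barrier is 13.4 kcal/mol at M06-2X/def2-TZVP and 14.3 kcal/mol at ωB97M-V/def2-TZVP: it moves by +0.9 kcal/mol. For that change the class's median is +0.1 kcal/mol over 87 steps computed alike; eight of ten lie between -0.5 kcal/mol and +0.5 kcal/mol; this step lies over the upper end of that span. Between M06-2X/def2-TZVP and ωB97M-V/def2-TZVP the class's median move is small, +0.1 kcal/mol: on a next step of this class computed alike it is the allowance that counts: 0.6 kcal/mol around the barrier at M06-2X/def2-TZVP with the median added, as in eight of ten or more of these steps. On this step itself 13.4 kcal/mol with the median added gives 13.5 kcal/mol, 0.8 kcal/mol from the 14.3 kcal/mol at ωB97M-V/def2-TZVP: outside that allowance; without the median added the miss is 0.9 kcal/mol; this step is itself among the 87 steps counted.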